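On seeing `O=[S:1]1(=O)[CH2:7][CH:6]=[CH:9][CH:4]=[C:8](Cl)[CH2:2]1>>O=[S:1]=O.Cl[C:8](/[CH:4]=[CH:9]\[CH:6]=[CH2:7])=[CH2:2]`, the forecaster thought that S1 would leave the ring by both of its carbon bonds at once. The step drawn here, read from left to right, is a cheletropic loss of sulfur dioxide from a 2,7-dihydrothiepine 1,1-dioxide to a hexa-1,3,5-triene whose middle double bond is cis along the chain. What can be read from the drawing alone? The ring has seven atoms: S1, C2, C8, C4, C9, C6 and C7. Two bonds break, C7-S1 and C2-S1, and the sulfur carries its two oxygens away.

What had to be judged from that drawing? The height of the barrier came up for judgment, along with the two stretched bonds and the place of the transition state on the path. The forecaster judged the driving force large since an inert small molecule would leave and full conjugation would be gained. The forecaster inferred its figure for the barrier from that driving force.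

Were the two breaking bonds alike? C2 stands next to C8, which bears the chlorine, and C7 stands next to C6, which bears a hydrogen. The forecaster reasoned that chlorine on C8 could donate a lone pair into the developing C8-C2 double bond. The forecaster argued that this should stabilize what develops at the C2 end. The forecaster expected C2-S1 to run ahead and to be the longer bond at the transition state, with C7-S1 lagging. The forecaster concluded that stretched bonds and partly established conjugation would make the transition state central.

Each of those points needs its own test, and the plainest test comes from the path itself. Is there an intermediate to reckon with? The path has a single stage. The optimised saddle point carries a single imaginary frequency of 262i cm-1. What moves in that mode? C7-S1 makes up 39% of the stretching of the two breaking bonds in the imaginary mode, and C2-S1 makes up 61% of the stretching of the two breaking bonds in the imaginary mode.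

How far apart are the atoms at that point? The calculation starts from C7-S1 measuring 1.85 Å at the reactant end of the path and C2-S1 measuring 1.85 Å. The optimised structure then has C7-S1 measuring 2.52 Å at the transition state; the forecast of 2.32 Å for C7-S1 is 0.20 Å shorter than the calculated value. On the chlorine side the structure has C2-S1 measuring 2.21 Å; the forecast of 2.42 Å for C2-S1 is 0.21 Å longer than the calculated value.

A distance says nothing direct about the bonding that remains, so a second measure is needed. The charges are IAO charges and the bond orders are of Wiberg's kind, in the IAO basis, at B3LYP-D3(BJ)/def2-SVP. How much bonding to sulfur survives? The computed structure keeps C7-S1 with a bond order of 0.20 at the transition state and C2-S1 with a bond order of 0.36. C7-S1 stands at 73% of its change in bond order, and C2-S1 stands at 53% of its change in bond order. On average the two breaking bonds stand at 63% of their change in bond order, and the calculation adds a synchronicity of 0.84 at the transition state. At the transition state, C7-S1 is further along than C2-S1.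

The carbon chain has to be checked too. As drawn, C7-C6, C9-C4 and C8-C2 each rise to a double bond, while C6-C9 and C4-C8 each drop to a single bond. The first group stands at C7-C6 with a bond order of 1.59 at the transition state, C9-C4 with a bond order of 1.52 and C8-C2 with a bond order of 1.41. The second group stands at C6-C9 with a bond order of 1.30 and C4-C8 with a bond order of 1.31. Where on the path does all this place the saddle point? The blind forecast that the transition state would be central does not hold: the saddle point is late.

What happens to the charges on the three atoms that lose their mutual bonds? The sulfur appears as S1 with a charge of 1.91 e at the reactant end of the path and S1 with a charge of 1.48 e at the transition state. One methylene end appears as C7 with a charge of -0.44 e at the reactant end of the path and C7 with a charge of -0.29 e at the transition state. The other appears as C2 with a charge of -0.45 e at the reactant end of the path and C2 with a charge of -0.37 e at the transition state.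

That leaves the energy, and an energy means nothing until its terms are fixed. Unless something else is named, an energy here is an electronic energy at ωB97M-V/def2-TZVP on geometries from B3LYP-D3(BJ)/def2-SVP in the gas phase, and a barrier is counted from the minimum at the reactant end of the path. What separates the two ends of the step? The answer is a reaction energy in electronic energy between the minima at the two ends of the path at ωB97M-V/def2-TZVP//B3LYP-D3(BJ)/def2-SVP in the gas phase that comes to 21.3 kcal/mol. The step is uphill in electronic energy, so the forecast of a large driving force does not hold at this level. And how high is the saddle point? Reaching it takes a barrier of 36.2 kcal/mol in electronic energy above the minimum at the reactant end of the path at ωB97M-V/def2-TZVP//B3LYP-D3(BJ)/def2-SVP in the gas phase. The blind forecast of 26.0 kcal/mol for the barrier in electronic energy above the minimum at the reactant end of the path at ωB97M-V/def2-TZVP//B3LYP-D3(BJ)/def2-SVP in the gas phase lies 10.2 kcal/mol under the calculated value.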